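I begin with what the forecaster had in front of it. It saw no number from the calculation, only the structures and the bonds that change. I write the step down. Here it is: `[C@H:2]1([C@@H:4](O)[C@@H](NC1)Cn1nnc(c1)-c1ccc(cc1)CO)[O:1][C:6](C)=[O:8]>>[OH:8][C:6](=[O:1])C.c1cc(CO)ccc1-c1cn(nn1)C[C@H]1[C:4](=[CH:2]CN1)O`. As drawn, the step is a loss of acetic acid from an acetate.

I read the labels now. C6 is the acetate carbon. O1 joins it to the ring carbon C2, and O8 is its carbonyl oxygen. C4 is the neighbouring ring carbon, and it bears a hydroxyl group and H4. The ring has five members, and one of them is a nitrogen. O8-H4 forms. O1-C2 and C4-H4 break. C6-O8 falls to a single bond. C6-O1 turns into a double bond. C2-C4 turns into a double bond. That is my map of the step.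

Now the forecaster's reasoning. The forecaster pictured one cyclic transition state. It reasoned that O1 would leave C2 while O8 would take H4 from C4. It thought the break at C2 should run in front of the proton transfer. It expected cationic character on C2 and negative charge on the departing acetate. It reasoned that this charge would pull H4 over to O8. It assumed that H4 and the acetate could reach the same ring face with ease. The forecaster judged the secondary C2 a help. It thought the nearby nitrogen would do little for the cationic centre. The forecaster reasoned that the hydroxyl group on C4 would give a conjugated double bond in the product. It thought the inductive pull of that group would offset part of the gain. It expected a heavily stretched O1-C2 at the saddle. It expected H4 to sit between C4 and O8. The forecaster concluded with a figure for the barrier and a length for each of these two bonds.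

I turn to the calculation. The energies and geometries are those of the neural network potential OrbMol v2. The potential imitates ωB97M-V with def2-TZVPD. A small network taught on like steps at the potential's target DFT level adjusted the electronic energies and left the geometries unchanged. Energies are gas-phase free energy (low modes after Grimme, 298 K, 1 atm), counted from the path's first minimum.

How high is the step? The calculation shows a 43.9 kcal/mol barrier. The blind guess of 45.0 kcal/mol for the barrier proved 1.1 kcal/mol too high. Next comes a reaction energy of 2.3 kcal/mol, between the two end minima, with the products together as one complex. A single initial conformer lies behind the barrier.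

Now I go bond by bond. GFN2-xTB provided the bond orders, of Wiberg's kind. C4-H4 is my next bond. The optimised structures have C4-H4 measuring 1.09 Å at the path's reactant end and C4-H4 measuring 1.31 Å at the saddle. I note a C4-H4 bond order of 0.45.

Then the acetate carbon. I find a C6-O8 bond order of 1.38 and a C6-O1 bond order of 1.52. The two ring carbons show a C2-C4 bond order of 1.33.

Now O1-C2, the bond that breaks at C2. Here I see an O1-C2 bond order of 0.27. The calculation returns O1-C2 measuring 1.44 Å at the path's start and O1-C2 measuring 2.05 Å at the saddle point. The forecast of 2.15 Å for O1-C2 proved 0.10 Å too long.

One bond remains: O8-H4. I read an O8-H4 bond order of 0.36. The computed geometries give O8-H4 of length 0.98 Å at the path's end and O8-H4 measuring 1.32 Å at the saddle. The forecast of 1.25 Å for O8-H4 came out 0.07 Å too short. The thermal terms come from the uncorrected potential.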